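`[CH2:4]=[O+:6][O-:3].N#Cc1ccc([CH:8]=[CH2:7])cc1>>N#Cc1ccc([C@H:8]2[O:3][O:6][CH2:4][CH2:7]2)cc1`

`[CH2:4]=[O+:6][O-:3].CN(C)C(=O)[CH:8]=[CH2:7]>>CN(C)C(=O)[C@H:8]1[O:3][O:6][CH2:4][CH2:7]1`

One class holds both reactions shown: taken from left to right as drawn, either one is a 1,3-dipolar cycloaddition of a carbonyl oxide to an alkene.

Both reactions share one left-hand molecule, the carbonyl oxide, with C4 doubly bonded to O6, O6 singly bonded to O3, a positive formal charge on O6 and a negative one on O3. Beside it stands in each case an alkene, with the terminal methylene carbon C7 doubly bonded to C8. The right-hand side of each reaction is one molecule, built on a five-membered ring of three carbons and two adjacent oxygens. The ring runs from C8 through O3, O6, C4 and C7 back to C8. It contains two new bonds, C4-C7 and O3-C8. C4-O6 drops to a single bond and C7-C8 drops to a single bond; the formal charges on O6 and O3 are gone.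

The two members differ in the group on C8: the 4-cyanophenyl member carries a benzene ring there, with the cyano group para to C8, and the dimethylcarbamoyl member carries an amide carbonyl carbon, whose nitrogen bears two methyl groups. On both sides of each reaction this group sits directly on C8, an atom whose bonds change: on the left an alkene carbon, on the right the ring carbon bonded to O3 and C7.

Lower means further towards the negative; at 1.0 kcal/mol or less apart, two reaction energies are too close to call; gas phase and electronic energy are common to the four reaction energies; a reaction energy is, for both members, the difference between the separate, relaxed molecules of the two sides, left-hand side subtracted from right-hand side; the structures of reactants and products were optimised once, at B3LYP-D3(BJ)/def2-SVP, and both levels use them.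

Taken at B3LYP/def2-SVP, the reaction energy is -61.3 kcal/mol in the 4-cyanophenyl member's case and -64.2 kcal/mol in the dimethylcarbamoyl member's, so that the dimethylcarbamoyl member lies 2.9 kcal/mol lower.

At B3LYP-D3(BJ)/def2-SVP the reaction energy of the 4-cyanophenyl member is -65.8 kcal/mol and that of the dimethylcarbamoyl member -68.8 kcal/mol; the dimethylcarbamoyl member's reaction energy is the lower of the two, by 3.0 kcal/mol.

The difference, the dimethylcarbamoyl member's reaction energy less the 4-cyanophenyl member's, is what a formal exchange would cost or give: the dimethylcarbamoyl member's reaction forwards together with the 4-cyanophenyl member's backwards.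

The shifts from B3LYP/def2-SVP to B3LYP-D3(BJ)/def2-SVP are -4.5 kcal/mol (the 4-cyanophenyl member) and -4.6 kcal/mol (the dimethylcarbamoyl member); the difference between the two changes by 0.1 kcal/mol, from -2.9 kcal/mol to -3.0 kcal/mol.

The count for this class covers 196 pairs built from 175 reactions: the median sizes are 5.0 kcal/mol for the shift of a reaction energy and 0.3 kcal/mol for the change of a difference; in eight pairs out of ten the change stays at 0.7 kcal/mol or less; a lower member is named at B3LYP/def2-SVP in 127 pairs; at B3LYP-D3(BJ)/def2-SVP that member stays lower in 123, gives way in none, and the call is too close in 4; that count includes this pair.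

For one more pair from the class, no correction is applied: the difference at B3LYP/def2-SVP is taken over at B3LYP-D3(BJ)/def2-SVP, and eight times out of ten that misses by 0.7 kcal/mol or less; of the 127 ranked pairs the ranking survives in 123; the 0.3 kcal/mol of a difference compares with 5.0 kcal/mol for a reaction energy on its own: at least double; whether either level is right in itself, these counts do not say.

This pair: a change of 0.1 kcal/mol in the difference, within the 0.7 kcal/mol that covers eight pairs in ten; at B3LYP/def2-SVP as at B3LYP-D3(BJ)/def2-SVP, the lower reaction energy belongs to the dimethylcarbamoyl member.

How often such an estimate holds was counted on some computed cases of the class; for further cases it may hold less often.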